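A: The problem as set: take `C=[C:2]=[CH:9][CH:8](N)[CH2:7][CH3:3]>>C=[CH:2]/[CH:9]=[CH:8]\N.[CH2:3]=[CH2:7]`, in which the reactant `C=C=CC(N)CC` gives `C=C/C=C\N` and `C=C`. How high is the barrier, and what is the reaction energy?

The energies are electronic energies at B3LYP-D3/TZVP in the gas phase, each side as the set optimised it, each molecule on its own: the energies and the saddle point come from the RGD1 data set, which assigned the saddle point to this reaction with a trained classifier and reports no path followed from it at a DFT level. Ours are the bond orders (Wiberg, IAO basis) and the IAO charges, at B3LYP-D3(BJ)/def2-SVP on the set's geometries.

B: Read the structures before anything else. Which bonds change?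

A: H3 sits on the methyl carbon C3 in the reactant and on the middle allene carbon C2 in the product. C2-H3 forms, C3-H3 breaks and C8-C7 breaks. C7-C3 rises to a double bond, C8-C9 rises to a double bond, and C9-C2 drops to a single bond. The reacting atoms C2, C9, C8, C7, C3 and H3 close a ring of six at the transition state.

B: What would one expect for the height?

A: The forecaster reasoned that losing ethene in this manner is costly in a plain alkene, and that the unactivated methyl hydrogen should bring no relief. It expected the energy-rich allene, turned into a conjugated diene, to make the step less demanding. The forecaster thought the amino group on C8 would weaken the bond to C7 and support the new double bond. It also assumed that the functional would give rather low barriers for steps of this type.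

B: And the position of H3?

A: The forecaster expected H3 roughly between its two carbons, somewhat nearer the donor carbon.

B: Now the computed height.

A: The calculation gives a barrier of 53.8 kcal/mol above the reactant. On that figure, the blind forecast of 47.0 kcal/mol for the barrier was 6.8 kcal/mol too low.

B: And the two sides against each other?

A: The products stand at a reaction energy that comes to 6.1 kcal/mol. For the back reaction there is a reverse barrier above the separate products that comes to 47.7 kcal/mol.

B: Where is the hydrogen at the saddle point?

A: The optimised structure has lengths of 1.39 Å for C2-H3 and 1.37 Å for C3-H3 and 2.13 Å for C8-C7 at the transition state. The forecast of 1.42 Å for C2-H3 was 0.03 Å too long, which counts as a hit. For the breaking bond, the forecast of 1.36 Å for C3-H3 was 0.01 Å too short, which counts as a hit.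

B: How far have the bonds changed?

A: In bond order, the three forming and breaking bonds have made 50% of their change in bond order on average, and this is a central transition state.

Answer: a barrier of 53.8 kcal/mol above the reactant at B3LYP-D3/TZVP; a reaction energy of 6.1 kcal/mol at B3LYP-D3/TZVP.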